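`O=[C:2]=[C:1](F)F.CC(C)(C)[C:8]#[CH:4]>>CC(C)(C)[C:8]1=[CH:4][C:2](=O)[C:1]1(F)F`

`O=[C:2]=[C:1](F)F.Cl[C:8]#[CH:4]>>O=[C:2]1[C:1](F)(F)[C:8](Cl)=[CH:4]1`

The two reactions shown share their class: either one, taken from left to right as drawn, is a [2+2] cycloaddition of a ketene with an alkyne to a cyclobutenone.

The tert-butyl member and the chloro member differ in one group, the one on C8: a tert-butyl group in the former, a chlorine atom in the latter. On the left-hand side of each reaction stand two molecules. One is the same in both, a ketene whose C2 carries the oxygen and whose C1 carries two fluorine atoms, with a double bond between C1 and C2. The other is a terminal alkyne with a triple bond between C4 and C8, C4 bearing the hydrogen and C8 the varied group. On the right-hand side of each reaction stands one molecule, a cyclobutenone, whose four-membered ring holds C1, C2, C4 and C8 in that sequence. It has two new bonds, C1-C8 and C2-C4. C1-C2 drops to a single bond, and C4-C8, a triple bond on the left-hand side, is a double bond on the right-hand side. The varied group sits directly on C8, an atom whose bonds change, on both sides of each reaction: on the left-hand side at one end of the alkyne, on the right-hand side at the ring carbon bonded to C1 and doubly bonded to C4.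

For both members the reaction energy is taken between the separate, relaxed molecules of the two sides, right-hand side less left-hand side; reaction energies are ranked with their signs, the more negative being the lower, and not ranked at 1.0 kcal/mol or less apart; what is compared throughout is the electronic reaction energy at B3LYP-D3(BJ)/def2-SVP; the same structures, those optimised in the gas phase, are used in both media. The tert-butyl member's reaction energy in the gas phase amounts to -76.2 kcal/mol, the chloro member's to -78.0 kcal/mol, so that the chloro member lies 1.8 kcal/mol lower. In a conductor-like polarizable continuum model of toluene the reaction energy of the tert-butyl member is -76.9 kcal/mol and that of the chloro member -78.6 kcal/mol; the two differ by 1.7 kcal/mol, with the chloro member the lower. Subtracting the tert-butyl member's reaction energy from the chloro member's gives the energy of a formal exchange: the chloro member's reaction forwards, the tert-butyl member's backwards. As the medium changes, the tert-butyl member's reaction energy shifts by -0.7 kcal/mol, the chloro member's by -0.6 kcal/mol: the difference goes from -1.8 kcal/mol to -1.7 kcal/mol, a change of 0.1 kcal/mol. In this class, where 63 pairs of 55 reactions are counted, a pair's difference changes by a median of 0.3 kcal/mol, against 0.5 kcal/mol for a reaction energy alone, both as sizes; in eight pairs out of ten the change is 0.9 kcal/mol or less; for the 57 pairs that can be ranked in the gas phase, the ranking in the conductor-like model of toluene is the same in 54, reversed in none and too close to call in 3; this pair was itself counted. On a further pair from this class, estimate the difference in the conductor-like model of toluene by the one in the gas phase; eight times out of ten the two lie within 0.9 kcal/mol; the ranking is kept in 54 of 57 ranked pairs; the 0.3 kcal/mol of a difference compares with 0.5 kcal/mol for a reaction energy on its own: larger, though not double; the 0.9 kcal/mol reflects how the differences scatter, not how accurate the continuum model is. The rule, applied to this pair, misses by 0.1 kcal/mol, within the 0.9 kcal/mol allowed; in the gas phase as in the conductor-like model of toluene, the lower reaction energy belongs to the chloro member.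

How often such an estimate holds was counted on some computed cases of the class; for further cases it may hold less often.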